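Which bonds have to be made and broken in `N#[C:3][NH:6]/[C:5](N)=[N:4]/N>>[H]/[N:6]=[C:5](\N)[N:4](N)[C:3]#N`? The bonds that change in this step: a carbon-nitrogen bond forms, a carbon-nitrogen bond breaks, a carbon-nitrogen single bond becomes a double bond and a carbon-nitrogen double bond becomes a single bond; the members of its class, steps that start from one molecule, drawn from two public data sets and recomputed here, share this pattern. The class takes in which changing bonds share an atom and leaves out all else in a structure; in size the members go up to 9 non-hydrogen atoms.

Now put labels on that, and you can read it straight off the drawing. The reactant is an open chain with no ring in it. At one end stands the cyano group, whose carbon C3 is triply bonded to its nitrogen and singly bonded to N6. N6 carries one hydrogen and is joined to C5. What does C5 bear? An amino group, along with its single bond to N6 and its double bond to N4. N4 in turn carries a second amino group. Now the changes. N4-C3 forms and N6-C3 breaks: you take the cyano group from one nitrogen and hand it to the other. N6-C5 rises to a double bond, and C5-N4 drops to a single bond. At the saddle point the reacting atoms C3, N6, C5 and N4 form a ring of four atoms. What do you have in the product? A cyano group on N4, next to its amino group, and N6 with a hydrogen as its one substituent.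

Both barriers are electronic energies in the gas phase, counted from the minimum at the reactant end of the path, on geometries from B3LYP-D3(BJ)/def2-SVP. Between B3LYP-D3(BJ)/def2-SVP and ωB97M-V/def2-TZVP this step's barrier moves by +1.1 kcal/mol: from 38.7 kcal/mol to 39.8 kcal/mol. Over 83 steps of the class, computed alike, that change has a median of -0.6 kcal/mol; its middle eight tenths run from -2.2 kcal/mol to +4.5 kcal/mol: this step lies inside that span. A median move of -0.6 kcal/mol against an allowance of 5.1 kcal/mol: on a next step of this class computed alike the median settles little; the barrier at B3LYP-D3(BJ)/def2-SVP with the median added came within that allowance of the barrier at ωB97M-V/def2-TZVP in eight of ten or more of these steps. This step's own two misses: 1.1 kcal/mol with nothing added, 1.7 kcal/mol with the median added (38.1 kcal/mol against 39.8 kcal/mol); the second is within the allowance; on this step the median added makes the miss larger, not smaller. The 83 steps counted include this step.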